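`C[C:9](C)(/[CH:1]=[CH:7]/Br)[O:6][C:5]#[N:8]`

The bond to make is N8-C7 and the bond to break is O6-C9, in the step `C[C:9](C)(/[CH:1]=[CH:7]/Br)[O:6][C:5]#[N:8]>>C[C:9](C)=[CH:1][C@H:7](Br)[N:8]=[C:5]=[O:6]`. I read the left side atom by atom. C9 carries two methyl groups and O6, and it is also joined to C1. C1 and C7 share the double bond, and C7 holds the bromine. O6 is tied to C5, and C5 ends in the triple bond to N8. On the right side, `C[C:9](C)=[CH:1][C@H:7](Br)[N:8]=[C:5]=[O:6]`, C7 holds both the bromine and N8, and O6 is bonded to C5 alone. Other bonds shift in the drawing as well. C5-O6 rises to a double bond and C9-C1 rises to a double bond. N8-C5 drops to a double bond and C1-C7 drops to a single bond. At the transition state the reacting atoms form a ring of six atoms: C9, O6, C5, N8, C7 and C1.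

The step drawn here, read from left to right, is a [3,3]-sigmatropic rearrangement of an allylic cyanate or thiocyanate to an isocyanate or isothiocyanate.

Before I plan around a barrier, I want to know which number I am being handed. How high is the climb, and from which starting point is it counted? How far does the number move when the method changes on the same geometries? And what happens when a solvent surrounds the molecule?

Before the energies come in, unless the sentence names something else, read every energy as electronic energy at ωB97M-V/def2-TZVP on geometries from B3LYP-D3(BJ)/def2-SVP in the gas phase and every barrier as measured from the reactant at its lowest located minimum. The calculation puts this step at a 17.9 kcal/mol barrier at ωB97M-V/def2-TZVP//B3LYP-D3(BJ)/def2-SVP in the gas phase, in electronic energy, above the reactant at its lowest located minimum.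

A single molecule rearranges here, with no partners to separate. The path does begin at a minimum of its own, and counting from that point gives a 17.8 kcal/mol barrier at ωB97M-V/def2-TZVP//B3LYP-D3(BJ)/def2-SVP in the gas phase, in electronic energy, above the minimum at the reactant end of the path.

Now hold the structures still and change the method. Keeping the structures of the saddle point and of the minima on both sides as B3LYP-D3(BJ)/def2-SVP gave them, the barrier in electronic energy above the reactant at its lowest located minimum in the gas phase is 11.8 kcal/mol at B3LYP-D3(BJ)/def2-SVP, 19.6 kcal/mol at ωB97X-D/def2-SVP, 17.1 kcal/mol at ωB97X-D/def2-TZVP and 17.9 kcal/mol at ωB97M-V/def2-TZVP. Set beside the level that made the geometries, from B3LYP-D3(BJ)/def2-SVP to ωB97X-D/def2-SVP//B3LYP-D3(BJ)/def2-SVP the barrier, counted from the reactant at its lowest located minimum, rises by 7.8 kcal/mol; both barriers are in electronic energy in the gas phase. A second comparison starts from the same place: from B3LYP-D3(BJ)/def2-SVP to ωB97X-D/def2-TZVP//B3LYP-D3(BJ)/def2-SVP the barrier, counted from the reactant at its lowest located minimum, rises by 5.3 kcal/mol; both barriers are in electronic energy in the gas phase.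

Last comes the surrounding medium, with two continuum treatments for each of two solvents. For the first solvent, the barrier, counted from the reactant at its lowest located minimum, falls by 1.6 kcal/mol on the way from the gas phase into a conductor-like polarizable continuum model of toluene, at B3LYP-D3(BJ)/def2-SVP, in electronic energy, and the barrier, counted from the reactant at its lowest located minimum, falls by 1.8 kcal/mol on the way from the gas phase into the SMD (solvation model based on density) continuum model of toluene, at B3LYP-D3(BJ)/def2-SVP, in electronic energy. For the second solvent, the barrier, counted from the reactant at its lowest located minimum, falls by 3.2 kcal/mol on the way from the gas phase into a conductor-like polarizable continuum model of acetonitrile, at B3LYP-D3(BJ)/def2-SVP, in electronic energy, and the barrier, counted from the reactant at its lowest located minimum, falls by 3.5 kcal/mol on the way from the gas phase into the SMD (solvation model based on density) continuum model of acetonitrile, at B3LYP-D3(BJ)/def2-SVP, in electronic energy.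

That leaves the question of where the step ends up. The path shows a -31.3 kcal/mol reaction energy at B3LYP-D3(BJ)/def2-SVP in the gas phase, in electronic energy, between the minima at the two ends of the path. The step delivers a -24.4 kcal/mol reaction energy at ωB97M-V/def2-TZVP//B3LYP-D3(BJ)/def2-SVP in the gas phase, in electronic energy, between the minima at the two ends of the path.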